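`Cc1oc[cH:9]c1[NH2:5]`

Notes to self on a proton shift. Two bonds matter: C9-H9 breaks and N5-H9 forms. Nothing else on the list of changing bonds.

The whole step is `Cc1oc[cH:9]c1[NH2:5]>>C[C-]1OC=[C:9]=C1[NH3+:5]`. The reactant `Cc1oc[cH:9]c1[NH2:5]` is a five-membered ring with one oxygen; it carries a methyl group and an amino group on neighbouring ring carbons. C9 is the ring carbon next to the one that bears the amino group, and it holds H9. N5 is the amino nitrogen. H9 therefore travels from a ring carbon to a nitrogen that hangs on the adjacent ring carbon.

The product `C[C-]1OC=[C:9]=C1[NH3+:5]` is drawn with separated formal charges. The nitrogen now has three hydrogens and a positive charge, and the ring carbon with the methyl group is drawn with a negative charge. C9, left with no hydrogen, is drawn with a double bond to each of its two ring neighbours.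

Questions to keep open while reading the energies. How high is the saddle point for handing H9 across? What does each of the other levels give for that barrier when the structures are left as they were found? How far does each of those values lie from the value at the geometry's own level?

Convention, said once: barriers are counted from the minimum at the reactant end of the path; unless something else is named they are given in electronic energy, in the gas phase, at B3LYP-D3(BJ)/def2-SVP. The saddle point and both minima were optimised at that level, and every other level is a single point on those structures.

Barriers next, one level after another. With the dispersion term taken out, the calculation gives a barrier in electronic energy above the minimum at the reactant end of the path at B3LYP/def2-SVP//B3LYP-D3(BJ)/def2-SVP in the gas phase that comes to 82.1 kcal/mol. For reference, the geometry's own level has a barrier in electronic energy above the minimum at the reactant end of the path at B3LYP-D3(BJ)/def2-SVP in the gas phase that comes to 82.2 kcal/mol. Then comes a barrier in electronic energy above the minimum at the reactant end of the path at M06-2X/def2-TZVP//B3LYP-D3(BJ)/def2-SVP in the gas phase that comes to 82.5 kcal/mol. The fourth entry is a barrier in electronic energy above the minimum at the reactant end of the path at ωB97M-V/def2-TZVP//B3LYP-D3(BJ)/def2-SVP in the gas phase that comes to 81.4 kcal/mol.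

Reaction energies, same order of levels. The list starts with a reaction energy of 77.5 kcal/mol in electronic energy between the minima at the two ends of the path at B3LYP/def2-SVP//B3LYP-D3(BJ)/def2-SVP in the gas phase. At the geometry's own level the step shows a reaction energy of 77.6 kcal/mol in electronic energy between the minima at the two ends of the path at B3LYP-D3(BJ)/def2-SVP in the gas phase. The third level has a reaction energy of 75.3 kcal/mol in electronic energy between the minima at the two ends of the path at M06-2X/def2-TZVP//B3LYP-D3(BJ)/def2-SVP in the gas phase. The fourth has a reaction energy of 74.3 kcal/mol in electronic energy between the minima at the two ends of the path at ωB97M-V/def2-TZVP//B3LYP-D3(BJ)/def2-SVP in the gas phase.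

Now the shifts against the geometry's own level. On the dispersion term: at B3LYP-D3(BJ)/def2-SVP, in electronic energy, the D3(BJ) dispersion term moves the barrier, counted from the minimum at the reactant end of the path, by 0.1 kcal/mol, which counts as about the same. For the third level, in electronic energy in the gas phase, the change from B3LYP-D3(BJ)/def2-SVP to M06-2X/def2-TZVP//B3LYP-D3(BJ)/def2-SVP moves the barrier, counted from the minimum at the reactant end of the path, by 0.4 kcal/mol, which counts as about the same. For the fourth, in electronic energy in the gas phase, the change from B3LYP-D3(BJ)/def2-SVP to ωB97M-V/def2-TZVP//B3LYP-D3(BJ)/def2-SVP moves the barrier, counted from the minimum at the reactant end of the path, by 0.7 kcal/mol, which counts as about the same.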